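`CC[N+:2](=[CH2:7])[O-:3].C/[CH:9]=[CH:5]/C>>CC[N:2]1[CH2:7][C@@H:9](C)[C@H:5](C)[O:3]1`

`CC[N+:2](=[CH2:7])[O-:3].C/[CH:5]=[CH:9]/[N+](=O)[O-]>>CC[N:2]1[CH2:7][C@H:9]([N+](=O)[O-])[C@@H:5](C)[O:3]1`

The pair shown is made of two reactions of a single class: each time, from left to right as drawn, a 1,3-dipolar cycloaddition of a nitrone to an alkene.

The methyl member and the nitro member start from the same nitrone, in which N2 bears an ethyl group, a double bond to the methylene carbon C7 and a single bond to O3, with a formal positive charge on N2 and a formal negative charge on O3. Its partner on the left-hand side is in each case an alkene with a double bond between C9 and C5, and C5 bears a methyl group. Each right-hand side is a single molecule, a saturated ring of five atoms: N2, C7, C9, C5 and O3. The formal charges of N2 and O3 are gone. Two bonds form: C7-C9 closes one side of the ring, and O3-C5 closes the other. Of the double bonds, C7-N2 drops to a single bond, and C9-C5 drops to a single bond. The one group that is changed stands on C9: a methyl group in the methyl member, and in the nitro member a nitro group attached through its nitrogen. It sits there on both sides, directly on an atom whose bonds change: C9 is an alkene carbon on the left-hand side and a ring carbon bonded to C7 and C5 on the right-hand side.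

The structures of reactants and products were optimised once, at B3LYP-D3(BJ)/def2-SVP, and their harmonic frequencies come from that level too; only the kind of energy changes; level and medium stay B3LYP-D3(BJ)/def2-SVP and the gas phase; either member's reaction energy is a difference between the separate, relaxed molecules of the two sides: right-hand side less left-hand side; two reaction energies within 1.0 kcal/mol of each other are too close to call; otherwise the more negative one is named as the lower; the zero-point-corrected energy of a molecule is its electronic energy together with what its harmonic vibrations hold at absolute zero.

Taken in electronic energy, the reaction energy is -31.3 kcal/mol in the methyl member's case and -32.2 kcal/mol in the nitro member's, 0.9 kcal/mol from each other: no lower member is named.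

In the zero-point-corrected energy the methyl member shows a reaction energy of -26.7 kcal/mol, the nitro member one of -27.9 kcal/mol: the nitro member is lower in reaction energy by 1.2 kcal/mol.

Subtracting the methyl member's reaction energy from the nitro member's gives the energy of a formal exchange: the nitro member's reaction forwards, the methyl member's backwards.

From electronic energy to the zero-point-corrected energy, +4.6 kcal/mol is the shift of the methyl member's reaction energy and +4.3 kcal/mol that of the nitro member's; the difference was -0.9 kcal/mol and becomes -1.2 kcal/mol: a change of 0.3 kcal/mol.

From 353 reactions of this class 286 pairs were formed and counted: one reaction energy shifts by 4.3 kcal/mol and a pair's difference by 0.2 kcal/mol (median sizes); in eight pairs out of ten the difference changes by 0.5 kcal/mol at most; a lower member can be named in electronic energy in 195 pairs: in the zero-point-corrected energy the same member is lower in 190, the other in none, and the call is too close in 5; this pair is one of the pairs counted for the class.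

Looking ahead to the next pair of this class, take the difference as it stands in electronic energy and use that value in the zero-point-corrected energy: eight pairs out of ten stay within 0.5 kcal/mol; in 190 of the 195 ranked pairs the lower member stays the same; for a single reaction energy the median shift is 4.3 kcal/mol: at least twice a difference's 0.2 kcal/mol; what is measured is the change of the kind of energy, not the error of the harmonic treatment.

In this pair the difference changes by 0.3 kcal/mol, within the rule's 0.5 kcal/mol; in electronic energy no lower member can be named, while in the zero-point-corrected energy the nitro member lies lower.

How often such an estimate holds was counted on some computed cases of the class; for further cases it may hold less often.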